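`COCC[C:7]1(F)[N:4]=[N:2]1`

Two bonds have to break, C7-N4 and C7-N2, in `COCC[C:7]1(F)[N:4]=[N:2]1>>COCC[C:7]F.[N:4]#[N:2]`. As drawn, from left to right, this step is a loss of dinitrogen from a diazirine to a carbene. The reactant, `COCC[C:7]1(F)[N:4]=[N:2]1`, is a three-membered ring made of C7, N4 and N2, with a double bond between the two nitrogens. C7 is the ring's one carbon, and it carries four bonds: two to nitrogen, one to fluorine and one to a chain of two methylene groups that ends in a methoxy group. On the product side stand two separate molecules. One is the carbene `COCC[C:7]F`, in which C7 has two bonds, to fluorine and to the chain. The other is dinitrogen, `[N:4]#[N:2]`, made of N4 and N2 alone, joined by a triple bond. No pair of atoms that stands apart in the reactant is bonded in the products. Both levels are run on one set of geometries, from B3LYP-D3(BJ)/def2-SVP; by reaction energy is meant the difference between the separate, relaxed molecules of the two sides; electronic energies in the gas phase are used throughout. At B3LYP-D3(BJ)/def2-SVP this step's reaction energy is 14.7 kcal/mol; at B3LYP-D3(BJ)/def2-TZVP it is 7.5 kcal/mol; the shift is -7.2 kcal/mol. Within the class, over 106 counted steps, the same change of level shifts the reaction energy by -7.9 kcal/mol in the median, by -8.5 kcal/mol to -7.2 kcal/mol in eight of ten; this step is among those counted and lies at the upper end of that span. As to a further step of the class, the reaction energy at B3LYP-D3(BJ)/def2-TZVP is estimated as the one at B3LYP-D3(BJ)/def2-SVP less 7.9 kcal/mol, allowing 0.7 kcal/mol, that span's farthest reach from its median; the margin tells how well the one level can stand in for the other in this class, not how accurate either is. On this step: 14.7 kcal/mol less 7.9 kcal/mol gives 6.8 kcal/mol; the value computed at B3LYP-D3(BJ)/def2-TZVP is 7.5 kcal/mol; the two values lie 0.7 kcal/mol apart, inside the margin; the rule aside, 7.2 kcal/mol separates the value at B3LYP-D3(BJ)/def2-SVP from the value at B3LYP-D3(BJ)/def2-TZVP.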